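`COC(=O)C[C:7]#[N+:9][S-:5].C/[CH:1]=[CH:3]/OC(F)(F)F`

Two new bonds have to be made, C7-C1 and S5-C3, and the step as drawn is `COC(=O)C[C:7]#[N+:9][S-:5].C/[CH:1]=[CH:3]/OC(F)(F)F>>COC(=O)C[C:7]1=[N:9][S:5][C@H:3](OC(F)(F)F)[C@H:1]1C`. C7 of the nitrile sulfide has to bond to C1, the alkene carbon that carries the methyl group. S5, at the other end of that molecule, has to bond to C3, the alkene carbon that carries the trifluoromethoxy group. Nothing leaves: every atom of both molecules ends up in the product. What changes in the old bonds is this: C1-C3 drops to a single bond, and C7-N9, drawn triple on the left, is drawn double on the right. The formal charges on N9 and S5 are gone in the product as drawn, which holds a five-membered ring with nitrogen and sulfur side by side.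

As drawn, from left to right, this step is a 1,3-dipolar cycloaddition of a nitrile sulfide to an alkene.

The calculation located the saddle point and the minima on both sides at B3LYP-D3(BJ)/def2-SVP, and every other level here is a single point on those structures. How high is the saddle point above the two starting molecules? How much does that figure depend on the level chosen for the energy?

For the numbers, what follows is electronic energy at B3LYP-D3(BJ)/def2-SVP in the gas phase wherever nothing else is named, with each barrier counted from the separated molecules. The step starts with a 2.9 kcal/mol barrier in electronic energy above the separated molecules at B3LYP-D3(BJ)/def2-SVP in the gas phase. Keeping the structures and changing the energy method, the same saddle point carries a 7.5 kcal/mol barrier in electronic energy above the separated molecules at M06-2X/6-31G(d)//B3LYP-D3(BJ)/def2-SVP in the gas phase. One further method on those structures returns a 10.7 kcal/mol barrier in electronic energy above the separated molecules at ωB97X-D/6-311+G(d,p)//B3LYP-D3(BJ)/def2-SVP in the gas phase.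

Now the other end of the step. How much energy separates the finished ring from the two molecules it was made from? The calculation has a reaction energy of -46.6 kcal/mol in electronic energy between the separate, relaxed molecules of the two sides at B3LYP-D3(BJ)/def2-SVP in the gas phase. Next comes a reaction energy of -51.8 kcal/mol in electronic energy between the separate, relaxed molecules of the two sides at M06-2X/6-31G(d)//B3LYP-D3(BJ)/def2-SVP in the gas phase. Then comes a reaction energy of -51.7 kcal/mol in electronic energy between the separate, relaxed molecules of the two sides at ωB97X-D/6-311+G(d,p)//B3LYP-D3(BJ)/def2-SVP in the gas phase.

Back to the barrier, a synthetic chemist's main concern here, with each single-point level set against the level of the geometry, in the same order. Going from B3LYP-D3(BJ)/def2-SVP to M06-2X/6-31G(d)//B3LYP-D3(BJ)/def2-SVP, in electronic energy in the gas phase, raises the barrier, counted from the separated molecules, by 4.6 kcal/mol. For the remaining level, going from B3LYP-D3(BJ)/def2-SVP to ωB97X-D/6-311+G(d,p)//B3LYP-D3(BJ)/def2-SVP, in electronic energy in the gas phase, raises the barrier, counted from the separated molecules, by 7.8 kcal/mol.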